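The groups on and next to the reacting atoms can be read straight off the drawn step: `CN1[C:1](=[O:4])N[CH2:8][C:5]1(O)[OH:3]>>CN([C:1]1([OH:4])N[CH2:8]1)[C:5](O)=[O:3]`. A carbon-carbon bond forms, a hydrogen-oxygen bond forms, a carbon-carbon bond breaks, a hydrogen-oxygen bond breaks, a carbon-oxygen single bond becomes a double bond and a carbon-oxygen double bond becomes a single bond: this pattern the step shares with the other members of its class, steps that start from one molecule, all from two public data sets, all recomputed alike. The sorting looks at the changing bonds and at which of them share an atom, at nothing beyond in the molecule; the members hold up to 10 non-hydrogen atoms. The reactant is a five-membered ring holding two nitrogens. C1 is the ring's carbonyl carbon, double-bonded to O4 and flanked by both nitrogens: one bears a methyl group, the other a hydrogen. The hydrogen-bearing nitrogen is bonded to C8, a methylene carbon, and C8 is bonded to C5. C5 is bonded to the methyl-bearing nitrogen as well and carries two hydroxyl groups, one of them O3-H3. Between the two oxygens, H3 changes hands: O3-H3 breaks and O4-H3 forms. C8 changes partner too: C5-C8 breaks and C8-C1 forms. C5-O3 rises to a double bond, and C1-O4 drops to a single bond. At the saddle point the reacting atoms C1, O4, H3, O3, C5 and C8 form a ring of six atoms. The product has a new three-membered ring of C1, C8 and the nitrogen between them. C1 now bears the hydroxyl group O4-H3, and C5, outside any ring, holds a double-bonded O3 beside its other hydroxyl group. Both barriers are electronic energies in the gas phase, counted from the minimum at the reactant end of the path, on geometries from B3LYP-D3(BJ)/def2-SVP. At B3LYP/def2-SVP this step's barrier is 94.5 kcal/mol, at B3LYP-D3(BJ)/def2-SVP 94.0 kcal/mol: a move by -0.5 kcal/mol. Of its class 178 steps are computed alike: for them that move has a median of -0.9 kcal/mol, and eight of ten lie between -1.9 kcal/mol and 0.0 kcal/mol: this step lies inside that span. A median move of -0.9 kcal/mol is less than the scatter around it: the allowance counts for more than the median; what carries over to a next step computed alike is the barrier at B3LYP/def2-SVP plus the class's median, with an allowance of 1.0 kcal/mol, as an estimate of the barrier at B3LYP-D3(BJ)/def2-SVP: in the class itself that held for eight of ten or more of the steps. This step's own barriers, 94.5 kcal/mol at B3LYP/def2-SVP and 94.0 kcal/mol at B3LYP-D3(BJ)/def2-SVP, differ by 0.5 kcal/mol; once the median is added the distance is 0.4 kcal/mol (the sum: 93.6 kcal/mol): within the allowance. This step is one of the 178 steps counted.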